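What correction does the barrier of the step `C[CH2:4][C:8](C)(C[C:7](N)=[O:2])[OH:9]>>C[CH2:4][C:7](N)(C[C:8](C)=[O:9])[OH:2]` take, and what margin does a further step of its class need? The bonds change in a ring of six reacting atoms at the saddle point: C4, C7, O2, H9, O9 and C8, closed by the bond from C8 back to C4. What changes in this step is this: a carbon-carbon bond forms, a hydrogen-oxygen bond forms, a carbon-carbon bond breaks, a hydrogen-oxygen bond breaks, a carbon-oxygen single bond becomes a double bond and a carbon-oxygen double bond becomes a single bond; the class of this step holds steps that start from one molecule, taken from two public data sets and computed anew, that share one pattern of such changes with it. Of a structure only the changing bonds, and which of them have an atom in common, decide on membership; 10 non-hydrogen atoms is the largest member's size. The reactant is a primary amide that carries a tertiary alcohol one methylene away from its carbonyl carbon. C8 is the alcohol carbon: it bears a methyl group, the hydroxyl oxygen O9 with its hydrogen H9, the methylene C4 of an ethyl group, and the linking methylene that joins it to C7. C7 is the amide carbon, with its amino group and the carbonyl oxygen O2. The ethyl group passes from C8 to C7: C8-C4 breaks and C4-C7 forms. H9 passes from O9 to O2: O9-H9 breaks and O2-H9 forms. C8-O9 rises to a double bond, and C7-O2 drops to a single bond. The product is new at both carbons: C8 is now a ketone carbon bearing the methyl group, and C7 bears the ethyl group, the amino group and a hydroxyl group on one carbon. One level throughout, B3LYP-D3(BJ)/def2-SVP, geometries and harmonic frequencies included; 298.15 K, an ideal gas at 1 atm; in this class one molecule passes through the saddle point; each barrier is taken from the minimum at the reactant end of the path. To the electronic barrier are added the changes in zero-point energy and thermal enthalpy and the entropy term, which is minus the temperature times the change in entropy. This step's barrier: 70.5 kcal/mol in electronic energy, 67.7 kcal/mol in free energy; the correction is -2.8 kcal/mol. 162 of this class's steps give a median correction of -2.6 kcal/mol; their middle four fifths span -4.0 kcal/mol to -1.5 kcal/mol; the step told here lies inside that range. With only the electronic barrier of a further step in hand: take off 2.6 kcal/mol, keep 1.4 kcal/mol as margin; at least four of five counted steps lay inside. Tried on this step: 70.5 kcal/mol with 2.6 kcal/mol taken off comes to 67.9 kcal/mol; the calculation gives 67.7 kcal/mol: 0.2 kcal/mol off, inside the margin. With the geometries unchanged, a better level, ωB97M-V/def2-TZVP, gives this step an electronic barrier of 77.5 kcal/mol.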